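I start at the reactant end, with every bond still as drawn. One partner is `CC(=O)[CH:9]=[N+:1]=[N-:8]`. The other is `CC[C:7](C)=[CH2:5]`. I read the first one atom by atom. C9 carries a hydrogen and the acetyl group. C9 is double-bonded to N1, which bears the positive formal charge. N1 is double-bonded to N8, the terminal nitrogen with the negative formal charge. Now the alkene. C5 is the methylene end. C7 holds a methyl and an ethyl group.

Next I read the product, `CC[C@@:7]1(C)[N:8]=[N:1][C@@H:9](C(C)=O)[CH2:5]1`. It is a ring made of C7, N8, N1, C9 and C5. Two bonds are new. C9-C5 forms. N8-C7 forms. What pays for them? C9-N1 drops to a single bond. C5-C7 drops to a single bond. N1 and N8 stay joined by a double bond in the drawing, and both formal charges are gone. The reacting atoms at the saddle point make a ring of five, with the acetyl carbonyl group s-trans to the reacting C9-N1 double bond.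

I write down my questions and commit to answering them in turn. How long are the two new bonds at points along the way? Where on the path does the transition state lie? Has one new bond come further than the other there? How high is the barrier?

I need conventions before any value. For energies: unless something else is named, an energy here is an electronic energy at B3LYP-D3(BJ)/def2-SVP in the gas phase, and a barrier is counted from the complex of the two partners. For bonding: bond orders are Wiberg bond orders in the IAO basis.

Now I walk the path. I stop on the climb and look at the two gaps, carbon to carbon and nitrogen to carbon. I find that at 23% of the stretch of the path in which the bonds change the electronic energy at B3LYP-D3(BJ)/def2-SVP in the gas phase is 18.1 kcal/mol above the complex of the two partners, with C9-C5 at 2.40 Å (bond order 0.18), N8-C7 at 2.36 Å (0.16).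

I note those values and move on. The thing to locate next is the top. According to the calculation, the transition state comes at 39% of the stretch of the path in which the bonds change. How does that rank against the bond changes? Judged by how far the bond changes have come, the transition state is early. And the two new bonds against each other at that spot? The computed bond orders say that at the transition state, C9-C5 and N8-C7 are about equally far along.

I go past the top. The same two gaps are what I watch, along with the energy. Here at 49% of the stretch of the path in which the bonds change the electronic energy at B3LYP-D3(BJ)/def2-SVP in the gas phase is 19.2 kcal/mol above the complex of the two partners, with C9-C5 at 2.11 Å (bond order 0.52), N8-C7 at 2.12 Å (0.45).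

This stop lies close to the midpoints of both new bonds, which I can place exactly. C9-C5 reaches half of its change at 48% of the stretch of the path in which the bonds change. N8-C7 reaches half of its change at 52% of that stretch. Is there any pause or second phase between them? Along the path the bonds change in one stage.

One question is left, the height. The path itself has a barrier of 20.7 kcal/mol in electronic energy above the complex of the two partners at B3LYP-D3(BJ)/def2-SVP in the gas phase. A single-point energy on the same geometries yields a barrier of 23.7 kcal/mol in electronic energy above the complex of the two partners at ωB97M-V/def2-TZVP//B3LYP-D3(BJ)/def2-SVP in the gas phase.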